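`CC/[N:4]=[C:7](\CC(=O)OC)[N:6](C)[C:9](C)=O`

C9-N4 and C9-N6 are the two bonds you look for in `CC/[N:4]=[C:7](\CC(=O)OC)[N:6](C)[C:9](C)=O>>CC[N:4](/[C:7](CC(=O)OC)=[N:6]/C)[C:9](C)=O`. As drawn, from left to right, this step is a 1,3-shift of an acyl group between the two nitrogens of an amidine.

What do you have in the reactant? It is a neutral open-chain amidine, with C7 as the carbon between the two nitrogens. C7 carries a double bond to N4, a single bond to N6, and a methylene group that leads on to a methyl ester. N4 carries an ethyl group and has no acyl group on it. N6 carries a methyl group and an acetyl group, and its three carbon neighbours are C7, C9 and that methyl carbon. And what is C9? It is the carbonyl carbon of the acetyl group, bound to its oxygen and to its own methyl group, and you will find both of these on C9 on each side of the arrow.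

Now read across the arrow, bond by bond. C9-N4 forms and C9-N6 breaks. Two further bonds change their order: N6-C7 rises to a double bond, and C7-N4 drops to a single bond. What stays as drawn? The ester group at the end of the methylene arm stays on C7, the ethyl group stays on N4, and the methyl group stays on N6. You will find no ring in either molecule, and the product is an isomer of the reactant. What is new in it? N4 now bears the acetyl group beside its ethyl group, and N6 now bears only its methyl group and the double bond to C7.

Geometries from B3LYP-D3(BJ)/def2-SVP; on them electronic energies in the gas phase, barriers from the reactant at its lowest located minimum. The barrier of this step: 33.0 kcal/mol at B3LYP-D3(BJ)/def2-SVP; 32.6 kcal/mol at B3LYP-D3(BJ)/def2-TZVP; the move, -0.4 kcal/mol. For that change the class's median is +0.2 kcal/mol over 49 steps computed alike; eight of ten lie between -0.4 kcal/mol and +1.0 kcal/mol; this step lies at the lower edge of that span. A small median move, +0.2 kcal/mol: what counts on a next step of this class computed alike is the allowance, 0.8 kcal/mol around the barrier at B3LYP-D3(BJ)/def2-SVP with the median added: it held in eight of ten or more of these steps. On this step itself 33.0 kcal/mol with the median added gives 33.2 kcal/mol, 0.6 kcal/mol from the 32.6 kcal/mol at B3LYP-D3(BJ)/def2-TZVP: within that allowance; without the median added the miss is 0.4 kcal/mol; this step is itself among the 49 steps counted.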